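Where between reactant and product does the saddle point of this step lie?

The step as drawn runs `C[C:1]1=[CH:2]CCC[C@H:9]1[N:7]=[N+:3]=[N-:4]>>C[C:1]1=[CH:9]CCC[C@@H:2]1[N:4]=[N+:3]=[N-:7]`. As drawn, from left to right, this step is a [3,3]-sigmatropic shift of an allylic azide (Winstein rearrangement). The two sides of this step are mirror images of one molecule, which a drawing without stereo marks does not show: the step is degenerate.

Which bonds have to change? The reactant is a six-membered carbon ring. A methyl group sits on C1, C1 is double-bonded to C2, and C9, the ring neighbour of C1 on its other side, carries the azide group through N7. The chain runs from N7 through the central N3 to the terminal N4. In the product the chain is bound to C2 through N4, and the ring double bond lies between C1 and C9. N4-C2 forms and N7-C9 breaks. Across the three carbons, C9-C1 rises to a double bond and C1-C2 drops to a single bond.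

Does all of this happen in a single passage, or does the path pause somewhere between the two bonds? Along the path the bonds change in one stage.

What do the two reacting bonds look like on the way? The calculation has N7-C9 at 1.49 Å at the reactant end of the path and N4-C2 at 1.49 Å at the product end of the path. The optimised transition state, with a single imaginary frequency of 294i cm-1, has N4-C2 at 2.20 Å and N7-C9 at 2.17 Å at the transition state. How does the motion over this point divide between them? Of the stretching of the two forming and breaking bonds in the imaginary mode, N4-C2 makes up 50%.

Lengths are one measure and bond orders another: by bond order is meant the Wiberg bond order in the IAO basis, by charge the IAO charge, at B3LYP-D3(BJ)/def2-SVP. How far has each of the two bonds come? The transition state carries an N4-C2 bond order of 0.30 at the transition state and an N7-C9 bond order of 0.32. N4-C2 stands at 33% of its change in bond order, and N7-C9 stands at 66% of its change in bond order. Along the path N4-C2 lags behind N7-C9.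

What of the bonds that lie between the two reacting ends? The carbon stretch has a C9-C1 bond order of 1.41 at the transition state and a C1-C2 bond order of 1.43. The azide chain has an N3-N4 bond order of 1.91 and an N7-N3 bond order of 1.90.

Do the two nitrogen ends differ in charge on the way up? The terminal atom carries -0.21 e on N4 at the reactant end of the path and -0.33 e on N4 at the transition state. Its partner at the other end of the chain carries -0.31 e on N7 at the reactant end of the path and -0.33 e on N7 at the transition state.

That leaves the opening question. The two forming and breaking bonds have made 49% of their change in bond order on average, and the saddle point is central.

How high is the climb to this point, and where does the step end? In this text, what follows is free energy (low modes after Grimme, 1 atm) at ωB97M-V/def2-TZVP on geometries from B3LYP-D3(BJ)/def2-SVP in the gas phase wherever nothing else is named, with each barrier counted from the reactant at its lowest located minimum. The calculation gives the step a barrier in free energy (low modes after Grimme, 1 atm) above the reactant at its lowest located minimum at ωB97M-V/def2-TZVP//B3LYP-D3(BJ)/def2-SVP in the gas phase that comes to 25.9 kcal/mol. At its close stands a reaction energy of 0.0 kcal/mol in free energy (low modes after Grimme, 1 atm) between the separate, relaxed molecules of the two sides at ωB97M-V/def2-TZVP//B3LYP-D3(BJ)/def2-SVP in the gas phase.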